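Bonds first, on this step: `[Rh+2:3]<-1<-2<-3<-4(<-[c]5([c]4(C)[c]3([c]1(C)[c-]52C)C)C)([O:6]C(C)=[O:1])<-[n:2]1c2c(cnn2C(C)C)c(cc1-c1ccs[cH:4]1)C(=O)Nc1cccnc1>>[Rh+2:3]1<-2<-3<-4<-5(<-[c]6(C)[c]5(C)[c-]2(C)[c]4([c]36C)C)(<-[n:2]2c(-c3[c:4]1scc3)cc(c1cnn(C(C)C)c12)C(Nc1cccnc1)=O)<-[O:6]=C([OH:1])C`. In the drawing Rh3-C4 and H4-O1 form while C4-H4 breaks. OrbMol v2 (a neural network potential) gave both energies and geometries. The ligands of Rh3 at the start include pentamethylcyclopentadienyl and acetate. N2 also sits on Rh3, and it is the nitrogen of a pyridine fused to a pyrazole. That pyrazole carries an isopropyl group, while the pyridine carries a thiophene on the carbon beside N2 and, further round the ring, an amide leading to another pyridine. C4 is the thiophene carbon beside sulfur, holding H4, and O1 is the free oxygen of the acetate held through O6. The step is a metalation of an aromatic carbon by rhodium, with the proton passed to a bound carboxylate. Opening the carboxylate chelate comes before this step and is not in the barrier. This is a single step of the cycle, from a complex treated as already formed. The complex is a singly charged cation, treated without a counterion.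

The drawing leaves some things open. Does C4 already sit near the metal before anything happens? At the start C4 touches Rh3, though no bond is drawn. How far has the proton travelled at the summit? C4-H4 passes from 1.09 Å in the starting form to 1.29 Å at the top of the barrier. H4-O1 passes from 1.32 Å at the top of the barrier to 0.98 Å in the final form. How far has the new metal-carbon bond come by then? Rh3-C4 is 2.22 Å at the top of the barrier, against 2.52 Å in the starting form and 2.02 Å in the final form. Does O6 keep its hold on the metal while O1 takes the proton? Rh3-O6 is 2.07 Å in the starting form, 2.11 Å at the top of the barrier and 2.18 Å in the final form. What does the geometry of the transfer look like? The angle C4-H4-O1 measures 176° at the top of the barrier, and the angle O6-Rh3-C4 measures 93° at the top of the barrier. The angle N2-Rh3-C4 passes from 76° at the top of the barrier to 77° in the final form. At the end a ring closes through Rh3, N2 and C4, and acetic acid stays on Rh3 through O6.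

On to the energies, starting with where they come from. OrbMol v2 was fitted to ωB97M-V/def2-TZVPD; a small network trained at that level on like steps corrected the electronic energies. Keep the reference point in mind. Gas-phase electronic energy is meant, measured from the first minimum. The step faces a 5.5 kcal/mol barrier. The barrier is that of one initial conformer. The end lies 10.2 kcal/mol below the start, and going backwards costs 15.7 kcal/mol for the reverse step. Zero-point energy is missing from the electronic energies, while a hydrogen moves in this step.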